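`[H]/[N:2]=[CH:6]/O.C1[CH2:3][CH:8]1[OH:9]`

Where does the barrier of this step stand among its like, and what do I allow for on a next step of its class?

Start with the groups in the drawing: a hydroxyl group sits on C6, the carbon of a carbon-nitrogen double bond, and another hydroxyl group sits on C8, a carbon of a three-membered ring, in `[H]/[N:2]=[CH:6]/O.C1[CH2:3][CH:8]1[OH:9]>>O[CH:6]([NH2:2])[CH2:3]C[CH:8]=[O:9]`.

By its class are meant the steps of two public data sets, computed anew, that share its pattern of bonds formed, broken and changed in order between the same elements.

The molecule on the left is a one-carbon imine: N2 carries one hydrogen and is double-bonded to C6, and C6 carries one hydrogen besides its hydroxyl group. The molecule on the right is cyclopropanol: C8 carries one hydrogen and the hydroxyl group made up of O9 and H9, C3 is a methylene carbon next to it, and another methylene carbon, unlabelled, is bonded to both C3 and C8. Neither molecule carries a charge.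

Two bonds form in this step and two break. C6-C3 forms and joins the two molecules. C3-C8 breaks, so the three-membered ring opens. O9-H9 breaks and N2-H9 forms, so H9 changes its place from oxygen to nitrogen. C8-O9 rises to a double bond, and C6-N2 drops to a single bond. The hydroxyl group on C6 and the unlabelled carbon keep the bonds they have as drawn. At the transition state the reacting atoms H9, N2, C6, C3, C8 and O9 form a ring of six atoms. The product, `[NH2:2][CH:6](O)[CH2:3]C[CH:8]=[O:9]`, is an open chain of four carbons: C6 now bears a hydroxyl group, an amino group and the new bond to C3, and C8 is an aldehyde carbon.

Both barriers are electronic energies in the gas phase, counted from the separated molecules, on geometries from B3LYP-D3(BJ)/def2-SVP. From M06-2X/def2-TZVP to ωB97M-V/def2-TZVP this step's barrier goes from 34.9 kcal/mol to 34.6 kcal/mol: by -0.3 kcal/mol. The class's own record, 130 steps computed alike: a median move of +0.6 kcal/mol, eight of ten from -0.6 kcal/mol to +1.4 kcal/mol: this step lies inside that span. For a next step of this class computed alike: add the class's median to the barrier at M06-2X/def2-TZVP and allow for 1.2 kcal/mol: in eight of ten or more of these steps the sum lay that near the barrier at ωB97M-V/def2-TZVP. For this step too the sum came within the allowance: 35.5 kcal/mol, 0.9 kcal/mol from its barrier at ωB97M-V/def2-TZVP; without the median added the miss is 0.3 kcal/mol; this step is itself among the 130 steps counted.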